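The forecaster saw the two structures, the bonds that change, the level, the medium and what was asked, and it saw no number of the calculation. These notes start from the same place, the step as drawn: `CC[C:3]#[N+:6][CH2-:7].CC[CH:9]=[C:5](C)C>>CC[C:3]1=[N:6][CH2:7][C@@H:9](CC)[C:5]1(C)C`. As drawn, from left to right, this step is a 1,3-dipolar cycloaddition of a nitrile ylide to an alkene. Partner A is `[CH2-:7][N+:6]#[C:3]CC`, which bears C3, N6 and C7, and partner B is `CC[CH:9]=[C:5](C)C`, which bears C5 and C9.

Reading the drawing first. In partner A, N6 sits between C3, which carries an ethyl group, and C7, a methylene end. As drawn, N6 bears the positive charge and C7 the negative one. In partner B, C5 carries two methyl groups, and C9 carries an ethyl group and a hydrogen. Two bonds form, C3-C5 and C7-C9, the C3-N6 triple bond drops to a double bond, and the C5-C9 double bond drops to a single bond. The product is a five-membered ring holding a carbon-nitrogen double bond.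

Now the forecast, from the structures alone. The forecaster reasoned that partner A would be a strongly nucleophilic dipole that adds with ease. It reasoned that the alkyl groups of partner B would raise that partner's occupied orbital, and it expected the quaternary centre built at C5 to add a cost. The barrier above the complex should then come from a balance of that ease against that cost. The forecaster took C3 for the electrophilic end of the dipole, though it is probably the nucleophilic one, and expected it to engage C5, mistakenly reasoning that two methyl groups would stabilise developing positive character there; an electrophile bonding to C5 would build that character on C9. The forecaster concluded that C3-C5 would be the more advanced bond at the transition state, and that C7-C9 would trail it. It inferred that so reactive a dipole would give an early transition state with long forming bonds.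

Now the calculation, geometry first. The optimised saddle point has a single imaginary frequency of 356i cm-1, and the path runs in one stage. On the side of the two methyl groups the geometry has C3-C5 measuring 2.39 Å at the transition state. The forecast of 2.22 Å for C3-C5 was 0.17 Å too short. At the methylene end of partner A stands C7-C9 measuring 2.53 Å. The forecast of 2.60 Å for C7-C9 was 0.07 Å too long, which counts as a hit. Setting the two side by side, C3-C5 at the transition state, 2.39 Å, is shorter than C7-C9, 2.53 Å. For scale, the finished ring has C3-C5 measuring 1.54 Å at the product end of the path and C7-C9 measuring 1.55 Å.

Next, how far the bonding has come. The charges are IAO charges and the bond orders are of Wiberg's kind, in the IAO basis, at B3LYP-D3(BJ)/def2-SVP. The saddle point carries C3-C5 with a bond order of 0.23 at the transition state and C7-C9 with a bond order of 0.24. Bonds already present in the partners come next, C5-C9 with a bond order of 1.62 and C7-N6 with a bond order of 1.43. The two forming bonds have made 24% of their change in bond order on average. C7-C9 and C3-C5 are about equally far along at the transition state, and the step shows a synchronicity of 1.00 at the transition state. The blind forecast that the transition state would be early holds: this is an early transition state.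

The motion itself is worth a note for later. Of the stretching of the two forming bonds in the imaginary mode, C3-C5 makes up 35%.

Then the orbitals of the separate partners. Partner A offers the HOMO of partner A at -5.3 eV at B3LYP-D3(BJ)/def2-SVP and the LUMO of partner A at -0.1 eV at B3LYP-D3(BJ)/def2-SVP. Partner B offers the HOMO of partner B at -6.3 eV at B3LYP-D3(BJ)/def2-SVP and the LUMO of partner B at 0.6 eV at B3LYP-D3(BJ)/def2-SVP. Pairing them across, the gap from the HOMO of partner B to the LUMO of partner A at B3LYP-D3(BJ)/def2-SVP, 6.2 eV, is larger than the gap from the HOMO of partner A to the LUMO of partner B at B3LYP-D3(BJ)/def2-SVP, 5.9 eV. On the charge side, partner A has given up 0.09 e of charge at the transition state.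

Energies come last. What follows is electronic energy with zero-point energy at ωB97M-V/def2-TZVP on geometries from B3LYP-D3(BJ)/def2-SVP in the gas phase, with each barrier counted from the complex of the two partners, wherever nothing else is named. Bending each partner into its saddle-point shape has a price, and the electronic distortion energy of partner A at B3LYP-D3(BJ)/def2-SVP in the gas phase, 11.4 kcal/mol, is larger than that of partner B, 7.3 kcal/mol. Against that price stands an electronic interaction energy of -11.9 kcal/mol between the two distorted partners at the transition state at B3LYP-D3(BJ)/def2-SVP in the gas phase. The 11.4 kcal/mol of electronic energy to distort partner A, the 7.3 kcal/mol of electronic energy to distort partner B and the electronic interaction energy of -11.9 kcal/mol between them add up to the barrier of 6.8 kcal/mol in electronic energy above the separated molecules at B3LYP-D3(BJ)/def2-SVP in the gas phase. Taken from end to end, the path carries a -65.4 kcal/mol reaction energy in electronic energy with zero-point energy between the minima at the two ends of the path at ωB97M-V/def2-TZVP//B3LYP-D3(BJ)/def2-SVP in the gas phase. For the climb itself, the calculation gives a barrier of 14.8 kcal/mol in electronic energy with zero-point energy above the complex of the two partners at ωB97M-V/def2-TZVP//B3LYP-D3(BJ)/def2-SVP in the gas phase. The blind forecast of 11.0 kcal/mol for the barrier in electronic energy with zero-point energy above the complex of the two partners at ωB97M-V/def2-TZVP//B3LYP-D3(BJ)/def2-SVP in the gas phase was 3.8 kcal/mol too low.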